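`O=[C:8]=[CH:5]/[CH:2]=[C:9](/c1cccc(Cl)c1)[CH:1]=[CH2:3]`

The reacting ends of the open chain are the ketene carbon C8, which carries the oxygen, and the methylene carbon C3, the end of a vinyl group: `O=[C:8]=[CH:5]/[CH:2]=[C:9](/c1cccc(Cl)c1)[CH:1]=[CH2:3]>>O=[C:8]1[CH2:3][CH:1]=[C:9](c2cccc(Cl)c2)[CH:2]=[CH:5]1`.

As drawn, from left to right, this step is a six-electron ring closure of a dienylketene to a cyclohexa-2,4-dienone.

The reactant is a chain of six carbons, running C8, C5, C2, C9, C1, C3. C8 is doubly bonded to oxygen and to C5, and C5 and C2 carry one hydrogen each. C2 is doubly bonded to C9, and C9 also bears the vinyl group, whose C1 is doubly bonded to C3, and a phenyl ring with a chlorine meta to the chain. One new sigma bond, C8-C3, forms and joins the two chain ends into a six-membered carbocycle. C8-C5, C2-C9 and C1-C3 each drop to a single bond, and C5-C2 and C9-C1 each rise to a double bond. In the product C8 is a ketone carbon flanked by the ring methylene C3 and by C5, and the aryl-bearing C9 is an alkene carbon between C1 and C2.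

The barriers told here are electronic energies, all at B3LYP-D3(BJ)/def2-SVP; the geometries are those optimised in the gas phase, and a solvent model enters by single-point energies on them; a barrier is counted from the minimum at the reactant end of the path. For this step a barrier of 6.8 kcal/mol in the gas phase stands beside one of 6.4 kcal/mol in a conductor-like polarizable continuum model of acetonitrile, and the shift is -0.4 kcal/mol. In the class as counted, 67 steps, the shifts centre on a median of -0.4 kcal/mol, with eight of ten inside -0.5 kcal/mol to -0.1 kcal/mol; this step is one of the counted; it lies within that span. Turning to a further step of this class, take 0.4 kcal/mol off its barrier in the gas phase to estimate the one in the conductor-like model of acetonitrile, the margin being 0.3 kcal/mol (so far does the span reach from its median); such a margin leaves the continuum model's own error aside; at 0.3 kcal/mol the margin is over half of the median's 0.4 kcal/mol: the rule says which way the barrier shifts rather than how far. For the step at hand, 6.8 kcal/mol less 0.4 kcal/mol gives 6.4 kcal/mol, the very value computed in the conductor-like model of acetonitrile, to the tenth; the barrier in the gas phase, left as it is, lies 0.4 kcal/mol from the value computed in the conductor-like model of acetonitrile.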